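Before any number is trusted, what do the structures themselves say? In the reactant `C=[C:1]([C:5](O)=[O:4])[C:9](N)=O`, C1 is the inner carbon of a terminal alkene and bears two carbonyl groups. One is the acid group, with C5 bound to a hydroxyl oxygen and doubly bound to O4. The other is the amide group, whose carbon C9 holds the amino nitrogen and its own carbonyl oxygen. In the product `C=[C:1]=[C:5](O)[O:4][C:9](N)=O`, the amide carbon has left C1 and sits on O4.

Which bonds have to change for that? C9-C1 breaks and C9-O4 forms. C5-O4 drops to a single bond, and C5-C1 rises to a double bond, so C1 ends as the middle carbon of an allene. The moving carbon C9 passes between two atoms that are both joined to C5. At the saddle point the reacting atoms C1, C5, O4 and C9 form a ring of four atoms.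

The saddle point and the minima on both sides were optimised at B3LYP-D3(BJ)/def2-SVP; every other level is a single point on those geometries. What must be fixed before an energy means anything? The convention: what follows is electronic energy at B3LYP-D3(BJ)/def2-SVP in the gas phase wherever nothing else is named, with each barrier counted from the minimum at the reactant end of the path.

How high is the climb, and how does the answer depend on the level that is asked? Taking first the geometry's own level, then the same name without its correction term, then the two levels with the other basis set, the calculation gives this account of the migration: with the saddle point and the minima on both sides kept as optimised at B3LYP-D3(BJ)/def2-SVP, the barrier in electronic energy above the minimum at the reactant end of the path in the gas phase comes to 81.5 kcal/mol at B3LYP-D3(BJ)/def2-SVP, 81.0 kcal/mol at B3LYP/def2-SVP, 83.2 kcal/mol at M06-2X/def2-TZVP and 81.9 kcal/mol at ωB97M-V/def2-TZVP.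

A barrier says nothing about where the path ends. What does the product minimum cost? For the geometry's own level the calculation gives a reaction energy in electronic energy between the minima at the two ends of the path at B3LYP-D3(BJ)/def2-SVP in the gas phase that comes to 48.7 kcal/mol. Next comes a reaction energy in electronic energy between the minima at the two ends of the path at B3LYP/def2-SVP//B3LYP-D3(BJ)/def2-SVP in the gas phase that comes to 47.1 kcal/mol. The third level gives a reaction energy in electronic energy between the minima at the two ends of the path at M06-2X/def2-TZVP//B3LYP-D3(BJ)/def2-SVP in the gas phase that comes to 44.7 kcal/mol. The fourth gives a reaction energy in electronic energy between the minima at the two ends of the path at ωB97M-V/def2-TZVP//B3LYP-D3(BJ)/def2-SVP in the gas phase that comes to 47.2 kcal/mol.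

Now the question a sceptic really cares about: by how much does the barrier move when the level is exchanged and the geometries are kept? In the same order of levels, set against B3LYP-D3(BJ)/def2-SVP, B3LYP/def2-SVP//B3LYP-D3(BJ)/def2-SVP moves the barrier, counted from the minimum at the reactant end of the path, by 0.6 kcal/mol, which counts as about the same, both in electronic energy in the gas phase. Going on to the third level, set against B3LYP-D3(BJ)/def2-SVP, M06-2X/def2-TZVP//B3LYP-D3(BJ)/def2-SVP raises the barrier, counted from the minimum at the reactant end of the path, by 1.7 kcal/mol, both in electronic energy in the gas phase. For the fourth, set against B3LYP-D3(BJ)/def2-SVP, ωB97M-V/def2-TZVP//B3LYP-D3(BJ)/def2-SVP moves the barrier, counted from the minimum at the reactant end of the path, by 0.4 kcal/mol, which counts as about the same, both in electronic energy in the gas phase.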